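Five atoms make up the ring in which the bonds change, and the reaction as drawn shows them: `Cl[C:1]#[N+:8][O-:6].CC/[CH:7]=[N:2]/C>>CC[C@@H:7]1[O:6][N:8]=[C:1](Cl)[N:2]1C`. As drawn, from left to right, this step is a 1,3-dipolar cycloaddition of a nitrile oxide to an imine. Reading the two sides, C1 and O6 are the ends of a three-atom unit with N8 between them, while C7 and N2 are the two atoms of the other molecule's double bond. C1-N2 and O6-C7 are the two new bonds. N2-C7 drops to a single bond. C1-N8, drawn triple on the left, is drawn double on the right. Chlorine stays on C1, the ethyl group on C7 and the methyl group on N2.

What, then, is the barrier of this one saddle point? Which number stands for it in each kind of energy, and from which starting point is it counted?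

A convention comes first: unless the sentence names something else, read every energy as electronic energy at ωB97M-V/def2-TZVP on geometries from B3LYP-D3(BJ)/def2-SVP in the gas phase and every barrier as measured from the separated molecules. On that convention the calculation gives a barrier of 7.6 kcal/mol in electronic energy above the separated molecules at ωB97M-V/def2-TZVP//B3LYP-D3(BJ)/def2-SVP in the gas phase. Zero-point energy brings the figure to a barrier of 8.5 kcal/mol in electronic energy with zero-point energy above the separated molecules at ωB97M-V/def2-TZVP//B3LYP-D3(BJ)/def2-SVP in the gas phase. Enthalpy comes out with a barrier of 7.7 kcal/mol in enthalpy above the separated molecules at ωB97M-V/def2-TZVP//B3LYP-D3(BJ)/def2-SVP in the gas phase. Free energy in the harmonic treatment gives a barrier of 21.0 kcal/mol in free energy (harmonic, 1 atm) above the separated molecules at ωB97M-V/def2-TZVP//B3LYP-D3(BJ)/def2-SVP in the gas phase. The treatment of low modes after Grimme places the entropy of each vibration between that of a harmonic oscillator and that of a free rotor, closer to the rotor the softer the vibration, and leaves zero-point energy and enthalpy harmonic. That treatment yields a barrier of 20.5 kcal/mol in free energy (low modes after Grimme, 1 atm) above the separated molecules at ωB97M-V/def2-TZVP//B3LYP-D3(BJ)/def2-SVP in the gas phase. The standard state is the last item in this series. With the change of standard state the harmonic free energy shows a barrier of 19.1 kcal/mol in free energy (harmonic, 1 M) above the separated molecules at ωB97M-V/def2-TZVP//B3LYP-D3(BJ)/def2-SVP in the gas phase, and the treatment after Grimme shows a barrier of 18.6 kcal/mol in free energy (low modes after Grimme, 1 M) above the separated molecules at ωB97M-V/def2-TZVP//B3LYP-D3(BJ)/def2-SVP in the gas phase.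

The count can also begin elsewhere. The two partners form a complex, a minimum of its own, and from it the calculation reports a barrier of 11.8 kcal/mol in electronic energy above the complex of the two partners at ωB97M-V/def2-TZVP//B3LYP-D3(BJ)/def2-SVP in the gas phase. In free energy the same zero carries a barrier of 15.3 kcal/mol in free energy (harmonic, 1 M) above the complex of the two partners at ωB97M-V/def2-TZVP//B3LYP-D3(BJ)/def2-SVP in the gas phase, and with low modes after Grimme it carries a barrier of 13.8 kcal/mol in free energy (low modes after Grimme, 1 M) above the complex of the two partners at ωB97M-V/def2-TZVP//B3LYP-D3(BJ)/def2-SVP in the gas phase. How far apart do the two zeros lie? Counted from the complex of the two partners the barrier in electronic energy at B3LYP-D3(BJ)/def2-SVP in the gas phase is 5.4 kcal/mol higher than counted from the separated molecules. Keep basis-set superposition in mind: with a double-zeta basis, partners that sit close use each other's basis functions, so the complex and the saddle point both come out a few kcal/mol too low relative to the separated molecules.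

Where does the step lead? The ring closure has a reaction energy of -43.9 kcal/mol in electronic energy between the minima at the two ends of the path at B3LYP-D3(BJ)/def2-SVP in the gas phase. The step also has a reaction energy of -51.0 kcal/mol in electronic energy between the minima at the two ends of the path at ωB97M-V/def2-TZVP//B3LYP-D3(BJ)/def2-SVP in the gas phase.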